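`CO[C:8]1=[CH:4]C[CH:7]=[CH:5]1.FC(F)(F)[CH:1]=[O:3]`

Notes to self on the bonds in this step. Two new bonds form, C7-C1 and C4-O3, between the diene `COC1=CCC=C1` and the aldehyde `O=CC(F)(F)F`. With labels the whole thing reads `CO[C:8]1=[CH:4]C[CH:7]=[CH:5]1.FC(F)(F)[CH:1]=[O:3]>>CO[C:8]1=[CH:5][C@H:7]2C[C@@H:4]1[O:3][C@H:1]2C(F)(F)F`. In the diene, C8 carries the methoxy group and is double-bonded to C4; C7 is double-bonded to C5; C5 and C8 are joined by a single bond. In the aldehyde, C1 carries the trifluoromethyl group and is double-bonded to O3.

Bookkeeping from the drawings: C7-C5 drops to a single bond, C8-C4 drops to a single bond, C1-O3 drops to a single bond, and C5-C8 rises to a double bond. The product `CO[C:8]1=[CH:5][C@H:7]2C[C@@H:4]1[O:3][C@H:1]2C(F)(F)F` is bicyclic, with O3 and C1 bridging C4 and C7 of the old carbocycle.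

At the saddle point the reacting atoms form a ring of six atoms, and the approach is endo. The saddle point and the minima on both sides were optimised at B3LYP-D3(BJ)/def2-SVP in the gas phase; every other level below is a single point on those structures.

Questions to keep apart. How high is the barrier at the geometry's own level? What does each of the other two levels give for it? Which way, and by how much, does each differ from the starting value? And what about the reaction energy?

Convention before any energy: unless something else is named, an energy here is an electronic energy at B3LYP-D3(BJ)/def2-SVP in the gas phase, and a barrier is counted from the separated molecules.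

Starting with the geometry's own level, the calculation finds a barrier of 8.0 kcal/mol in electronic energy above the separated molecules at B3LYP-D3(BJ)/def2-SVP in the gas phase. The product side comes with a -19.9 kcal/mol reaction energy in electronic energy between the separate, relaxed molecules of the two sides at B3LYP-D3(BJ)/def2-SVP in the gas phase.

Next, same functional name with the other basis set. The single points yield a barrier of 12.6 kcal/mol in electronic energy above the separated molecules at B3LYP-D3(BJ)/def2-TZVP//B3LYP-D3(BJ)/def2-SVP in the gas phase. As for the shift, going from B3LYP-D3(BJ)/def2-SVP to B3LYP-D3(BJ)/def2-TZVP//B3LYP-D3(BJ)/def2-SVP, in electronic energy in the gas phase, raises the barrier, counted from the separated molecules, by 4.6 kcal/mol. For the product side I get a -12.1 kcal/mol reaction energy in electronic energy between the separate, relaxed molecules of the two sides at B3LYP-D3(BJ)/def2-TZVP//B3LYP-D3(BJ)/def2-SVP in the gas phase.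

Then the third level. The saddle point now stands at a barrier of 11.6 kcal/mol in electronic energy above the separated molecules at M06-2X/6-311+G(d,p)//B3LYP-D3(BJ)/def2-SVP in the gas phase. Against the starting value, going from B3LYP-D3(BJ)/def2-SVP to M06-2X/6-311+G(d,p)//B3LYP-D3(BJ)/def2-SVP, in electronic energy in the gas phase, raises the barrier, counted from the separated molecules, by 3.6 kcal/mol. The product side is computed with a -22.0 kcal/mol reaction energy in electronic energy between the separate, relaxed molecules of the two sides at M06-2X/6-311+G(d,p)//B3LYP-D3(BJ)/def2-SVP in the gas phase.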